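Notes to self on the shift in `[H]/N=[CH:7]/[NH:4][C:1](N)=[O:2]>>[H]/N=[CH:7]/[O:2][C+:1](N)[NH-:4]`. The forecaster had the drawn structures, the list of bonds that change, the level and the medium. It had no energy, no length and no bond order from the calculation.

What the drawing says: in `[H]/N=[CH:7]/[NH:4][C:1](N)=[O:2]` the carbon C7 hangs on N4, and N4 is bonded to C1, which carries O2 as a carbonyl oxygen and an amino group. In `[H]/N=[CH:7]/[O:2][C+:1](N)[NH-:4]` C7 sits on O2. O2-C7 forms and N4-C7 breaks. The reacting atoms N4, C1, O2 and C7 form a ring of four atoms at the transition state. The product is drawn with a plus on C1 and a minus on N4.

The forecast, retold. The forecaster pictured C7 partly bonded to both heteroatoms inside that four-membered arrangement. It reasoned that such a four-centre shift should cost a lot of energy. The forecaster argued that N4 would give up its conjugation with the carbonyl group, and that O2 would have to give up part of its double bond to C1. It thought that neither change would be paid back at the transition state. Help from the amino group on C1 and from the imine nitrogen on C7 was expected to be limited. The forecaster assumed that the starting isomer would be the more stable one, so it expected a late transition state. The new bond to oxygen should then be further along than the old bond to nitrogen is stretched. On lengths, it guessed a long breaking distance and expected the forming one to be a bit shorter.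

Now the calculation, geometry to begin with. For reference, the starting structure has N4-C7 at 1.38 Å at the reactant end of the path, and the finished product has O2-C7 at 1.37 Å at the product end of the path. The optimised saddle point has O2-C7 at 1.72 Å at the transition state. On that distance, the forecast of 1.88 Å for O2-C7 was 0.16 Å too long. The bond being given up appears as N4-C7 at 1.83 Å. The forecast of 1.98 Å for N4-C7 was 0.15 Å too long, which counts as a hit.

Next question: how far along are the bonds? A convention for this part: the bond orders are of Wiberg's kind, in the IAO basis and the charges are IAO charges, at B3LYP-D3(BJ)/def2-SVP. The saddle point shows O2-C7 with a bond order of 0.52 at the transition state and N4-C7 with a bond order of 0.50. The two bonds inside the urea part come out as C1-O2 with a bond order of 1.24 and C1-N4 with a bond order of 1.45. In terms of progress, O2-C7 has covered 52% of the way to its product bond order, and N4-C7 has covered 56% of the way to its product bond order. Averaged, the two forming and breaking bonds have made 54% of their change in bond order on average. Regarding where the saddle point sits, the blind forecast that the transition state would be late does not hold: the transition state is central.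

Charges, each beside its starting value. N4 goes from N4 with a charge of -0.32 e at the reactant end of the path to N4 with a charge of -0.47 e at the transition state. For the migrating carbon I note C7 with a charge of 0.14 e at the reactant end of the path and C7 with a charge of 0.24 e at the transition state.

Finally the energies. Convention, said once: unless something else is named, an energy here is an electronic energy at M06-2X/def2-TZVP on geometries from B3LYP-D3(BJ)/def2-SVP in the gas phase, and a barrier is counted from the minimum at the reactant end of the path. The two ends of the path are separated by a reaction energy in electronic energy between the minima at the two ends of the path at M06-2X/def2-TZVP//B3LYP-D3(BJ)/def2-SVP in the gas phase that comes to 23.1 kcal/mol. For the climb, with the saddle point and the minima on both sides kept as optimised at B3LYP-D3(BJ)/def2-SVP, the barrier in electronic energy above the minimum at the reactant end of the path in the gas phase comes to 63.2 kcal/mol at B3LYP-D3(BJ)/def2-SVP, 60.6 kcal/mol at ωB97M-V/def2-TZVP and 62.2 kcal/mol at M06-2X/def2-TZVP. Against that last value, the blind forecast of 42.0 kcal/mol for the barrier in electronic energy above the minimum at the reactant end of the path at M06-2X/def2-TZVP//B3LYP-D3(BJ)/def2-SVP in the gas phase was 20.2 kcal/mol too low.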